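Look at the two partners as drawn before you touch a number. In `C[CH:7]=[N+:4]=[N-:2]`, C7 carries a methyl group and one hydrogen; C7 is bonded to N4, and N4 to the terminal nitrogen, N2. In `CC(C)[C:8]1=[CH:3]CCC1`, C8 carries the isopropyl group and C3 carries one hydrogen, and C3 and C8 are joined by a double bond inside a five-membered carbon ring. The step as drawn is `C[CH:7]=[N+:4]=[N-:2].CC(C)[C:8]1=[CH:3]CCC1>>CC(C)[C@:8]12CCC[C@H:3]1[C@@H:7](C)[N:4]=[N:2]2`.

As drawn, from left to right, this step is a 1,3-dipolar cycloaddition of a diazo compound to an alkene.

What changes? Two bonds form, C7-C3 and N2-C8. C3-C8 drops to a single bond, and C7-N4 drops to a single bond. At the saddle point the reacting atoms form a ring of five atoms: C7, N4, N2, C8 and C3. That saddle point and the minima on both sides were optimised at B3LYP-D3(BJ)/def2-SVP, and every other level you meet here is a single point on those geometries. So two questions are open. How high is the barrier at each level? And how far does each value lie from the one at the geometry's own level?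

The setting, unless another is named: electronic energy, B3LYP-D3(BJ)/def2-SVP, the gas phase, with a barrier measured from the separated molecules.

Start with the level of the geometry, where the calculation finds a barrier that comes to 11.8 kcal/mol in electronic energy above the separated molecules at B3LYP-D3(BJ)/def2-SVP in the gas phase. Now change the basis set. One single point yields a barrier that comes to 10.7 kcal/mol in electronic energy above the separated molecules at B3LYP-D3(BJ)/6-31G(d)//B3LYP-D3(BJ)/def2-SVP in the gas phase. A second gives you a barrier that comes to 14.8 kcal/mol in electronic energy above the separated molecules at B3LYP-D3(BJ)/def2-TZVP//B3LYP-D3(BJ)/def2-SVP in the gas phase. What about another functional on the same geometries? There you read a barrier that comes to 11.7 kcal/mol in electronic energy above the separated molecules at PBE0-D3(BJ)/def2-SVP//B3LYP-D3(BJ)/def2-SVP in the gas phase. Take a third functional, with two basis sets. The computed value is a barrier that comes to 15.2 kcal/mol in electronic energy above the separated molecules at ωB97X-D/6-311+G(d,p)//B3LYP-D3(BJ)/def2-SVP in the gas phase. With the other basis set, the saddle point stands at a barrier that comes to 17.9 kcal/mol in electronic energy above the separated molecules at ωB97X-D/def2-TZVP//B3LYP-D3(BJ)/def2-SVP in the gas phase.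

And the two ends of the step? Take the same levels in the same order. You begin with a reaction energy of -37.5 kcal/mol in electronic energy between the separate, relaxed molecules of the two sides at B3LYP-D3(BJ)/def2-SVP in the gas phase. Then you have a reaction energy of -40.3 kcal/mol in electronic energy between the separate, relaxed molecules of the two sides at B3LYP-D3(BJ)/6-31G(d)//B3LYP-D3(BJ)/def2-SVP in the gas phase. The next single point yields a reaction energy of -32.4 kcal/mol in electronic energy between the separate, relaxed molecules of the two sides at B3LYP-D3(BJ)/def2-TZVP//B3LYP-D3(BJ)/def2-SVP in the gas phase. After it stands a reaction energy of -45.2 kcal/mol in electronic energy between the separate, relaxed molecules of the two sides at PBE0-D3(BJ)/def2-SVP//B3LYP-D3(BJ)/def2-SVP in the gas phase. The last two entries are a reaction energy of -44.1 kcal/mol in electronic energy between the separate, relaxed molecules of the two sides at ωB97X-D/6-311+G(d,p)//B3LYP-D3(BJ)/def2-SVP in the gas phase and a reaction energy of -40.6 kcal/mol in electronic energy between the separate, relaxed molecules of the two sides at ωB97X-D/def2-TZVP//B3LYP-D3(BJ)/def2-SVP in the gas phase.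

Now return to the saddle point and to the second question. Set each level against the level of the geometry. From B3LYP-D3(BJ)/def2-SVP to B3LYP-D3(BJ)/def2-TZVP//B3LYP-D3(BJ)/def2-SVP the barrier, counted from the separated molecules, rises by 3.0 kcal/mol; both barriers are in electronic energy in the gas phase. Next, from B3LYP-D3(BJ)/def2-SVP to PBE0-D3(BJ)/def2-SVP//B3LYP-D3(BJ)/def2-SVP the barrier, counted from the separated molecules, moves by 0.1 kcal/mol: the two values count as about the same; both barriers are in electronic energy in the gas phase. Then, from B3LYP-D3(BJ)/def2-SVP to ωB97X-D/6-311+G(d,p)//B3LYP-D3(BJ)/def2-SVP the barrier, counted from the separated molecules, rises by 3.4 kcal/mol; both barriers are in electronic energy in the gas phase. Finally, from B3LYP-D3(BJ)/def2-SVP to ωB97X-D/def2-TZVP//B3LYP-D3(BJ)/def2-SVP the barrier, counted from the separated molecules, rises by 6.1 kcal/mol; both barriers are in electronic energy in the gas phase.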